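`[C:7]1([C@]2(O)[C@@H](CC[C@@H]2[C@@H](CC=C)O)CC1=O)=[CH2:4].F[C:6](F)F`

Two bonds are at stake, C4-C6 and C7-C4, in the reaction as drawn: `[C:7]1([C@]2(O)[C@@H](CC[C@@H]2[C@@H](CC=C)O)CC1=O)=[CH2:4].F[C:6](F)F>>[C@@H]12CC([C:7]([CH2:4][C:6](F)(F)F)[C@]2([C@@H]([C@H](O)CC=C)CC1)O)=O`. C4-C6 forms, between the methylene carbon C4 of the substrate and C6 of the trifluoromethyl radical. C7-C4 becomes single. No bond breaks in this step.

The drawing shows an addition of a carbon radical at the unsubstituted end of an alkene that bears a carbonyl group.

Now the neighbours of the reacting atoms. C4 carries two hydrogens and is bonded to C7. C7 sits in a ring, between the carbonyl carbon and the ring carbon that bears a hydroxyl group. C6 carries three fluorines. In the product as drawn, C7 has three bonds and holds the unpaired electron, right beside that carbonyl group. The side chain of the substrate has a second alkene and another hydroxyl group, and the drawn product shows both unchanged.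

That leaves plain questions. How close are C4 and C6 at the transition state? How long is C7-C4 there? How high does the barrier lie, and where does the step come out?

The computed structure has a C4-C6 length of 2.49 Å at the transition state and C7-C4 at 1.34 Å at the saddle point. Beside these stands C7-C4 at 1.33 Å at the path's reactant end. Next come C4-C6 at 1.52 Å at the product end of the path and C7-C4 at 1.49 Å in the path's last minimum.

Now the energies: values are gas-phase electronic energy, measured from the partners' complex. Energies and geometries rest on a neural network potential named OrbMol v2. What does it cost to reach that structure? The addition faces a 1.4 kcal/mol barrier. And the balance of the whole step? The calculation closes it with a reaction energy that comes to -43.2 kcal/mol from the first minimum to the last. One conformer and arrangement of the partners was followed, and a lower one is not ruled out. The potential mimics ωB97M-V/def2-TZVPD.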